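In the reaction as drawn, `c1ccc([C:3]#[N+:8][S-:1])cc1.c1coc([CH:6]=[CH2:4])n1>>c1ccc([C:3]2=[N:8][S:1][C@@H:6](c3ncco3)[CH2:4]2)cc1`, a phenyl ring sits on C3, at one end of the chain of C3, N8 and S1 in `[S-:1][N+:8]#[C:3]c1ccccc1`. In that chain C3 is triply bonded to N8, which carries the positive formal charge, and S1 carries the negative one. The alkene `[CH2:4]=[CH:6]c1ncco1` has its double bond between C4 and C6: C4 is a bare methylene end, and C6 bears the oxazol-2-yl ring through the ring carbon that stands between nitrogen and oxygen. The other member, `[CH2:4]=[CH:6]C`, bears a methyl group on C6 and is otherwise the same. Two bonds form, C3-C4 and S1-C6, to give `c1ccc([C:3]2=[N:8][S:1][C@@H:6](c3ncco3)[CH2:4]2)cc1`. In that product C3 and N8 are joined by a double bond, C4 and C6 by a single one. The group that varies stands on C6, an atom that gains a bond.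

The forecaster pictured an electron-rich dipole with C3 as its electrophilic end. It reasoned that a methyl group would do nothing to lower the unoccupied orbital of the alkene and would offer no conjugation at C6. The forecaster expected a relatively high barrier for the methyl member. It reasoned that the conjugating oxazol-2-yl ring would lower the unoccupied orbital and improve the frontier-orbital match with the dipole. The ring should also delocalise whatever partial charge or spin builds at C6. The forecaster expected the oxazol-2-yl member to have the lower barrier, and it guessed a figure for the gap.

Here the level is ωB97M-V/def2-TZVP//B3LYP-D3(BJ)/def2-SVP in the gas phase, energies are told in electronic energy and a barrier is measured from the separated molecules, save where something else is named. On the direction of the effect, the blind forecast that the oxazol-2-yl member would have the lower barrier holds: the barrier in electronic energy above the separated molecules at ωB97M-V/def2-TZVP//B3LYP-D3(BJ)/def2-SVP in the gas phase for the methyl member, 9.7 kcal/mol, is higher than that for the oxazol-2-yl member, 7.2 kcal/mol. In the calculation, the barrier in electronic energy above the separated molecules at ωB97M-V/def2-TZVP//B3LYP-D3(BJ)/def2-SVP in the gas phase of the oxazol-2-yl member lies 2.5 kcal/mol below that of the methyl member. The blind forecast of 3.0 kcal/mol for the gap by which the oxazol-2-yl member would lie below the other, both barriers taken in electronic energy above the separated molecules at ωB97M-V/def2-TZVP//B3LYP-D3(BJ)/def2-SVP in the gas phase, came out 0.5 kcal/mol too large, which counts as a hit.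

For the transition states, the bond orders are of Wiberg's kind, in the IAO basis and the charges are IAO charges, at B3LYP-D3(BJ)/def2-SVP. Along the path, the transition state is early in both members. The group that varies stands on C6, and the bond to look at now is S1-C6. S1-C6 at the transition state of the oxazol-2-yl member, 2.87 Å, is longer than that bond at the transition state of the methyl member, 2.81 Å. Turning to C3 and the new bond at it, the two members are about the same in the C3-C4 distance and the charge on C3, all at the transition state. The charges on the two alkene carbons come next. At the carbon bearing the group, the charge on C6 at the transition state of the oxazol-2-yl member, -0.15 e, is more negative than that at the transition state of the methyl member, -0.10 e. At the methylene end, the charge on C4 at the transition state of the methyl member, -0.32 e, is more negative than that at the transition state of the oxazol-2-yl member, -0.29 e. The sulfur end shows S1 with a charge of 0.03 e at the transition state of the oxazol-2-yl member, beside S1 with a charge of 0.01 e at the transition state of the methyl member.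

The step ends at the ring, and there the reaction energy in electronic energy between the separate, relaxed molecules of the two sides at ωB97M-V/def2-TZVP//B3LYP-D3(BJ)/def2-SVP in the gas phase for the oxazol-2-yl member, -50.1 kcal/mol, is higher than that for the methyl member, -52.4 kcal/mol. Beside the first pair of barriers stands a second: the barrier in electronic energy above the separated molecules at B3LYP-D3(BJ)/def2-SVP in the gas phase for the oxazol-2-yl member, 2.1 kcal/mol, is lower than that for the methyl member, 5.0 kcal/mol.

Does the S1-C6 distance at the transition state go along with the barrier in this pair?

In this pair the lower barrier in electronic energy above the separated molecules at ωB97M-V/def2-TZVP//B3LYP-D3(BJ)/def2-SVP in the gas phase goes with the longer S1-C6 distance at the transition state.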